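The forecaster could see the structures, the bonds that change, the level and the medium, and it could see no number of the calculation. The reaction as drawn is `C=[CH:2][CH2:7][CH:9]=O>>C=[C:2]=[CH2:7].O=[CH2:9]`. On the left, C2 carries H2 and a double bond to the terminal methylene carbon, C7 is the methylene group between C2 and C9, and C9 is the aldehyde carbon. On the right stand allene, `C=[C:2]=[CH2:7]`, and formaldehyde, `[CH2:9]=O`. C9-H2 is the new bond, C2-H2 and C7-C9 break, and C7-C2 rises to a double bond. The reacting atoms H2, C2, C7 and C9 form a ring of four atoms at the transition state. Three things have to be known: how high the barrier is, how long the two breaking bonds are at the transition state, and where on the path that structure sits.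

The forecaster reasoned that the hydrogen would have to bridge two carbons separated by one intervening carbon, and that the orbital phases would be unfavourable for a suprafacial shift. It reasoned that the vinylic carbon-hydrogen bond would be strong. The forecaster judged that the carbonyl group would give little help, since the hydrogen would go to carbon and C9 would have to accept it while its bond to C7 was loosening. The forecaster expected little driving force from the cumulated double bond of allene. The forecaster concluded that the barrier would lie in the range of forbidden four-centred rearrangements. At the transition state, C2-H2 should be substantially stretched short of a complete break, with the hydrogen roughly midway between the two carbons. The forecaster reasoned that C7-C9 would have to lengthen considerably to let C9 reach H2 and to release formaldehyde. The forecaster concluded that a shared hydrogen, a partly broken carbon-carbon bond and an allene still unformed would make the transition state central.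

Is there a saddle point for this motion at all? The optimised structure has a single imaginary frequency of 1239i cm-1. Which bond carries that motion? Of the stretching of the three forming and breaking bonds in the imaginary mode, C2-H2 makes up 69%. For the new bond, of the stretching of the three forming and breaking bonds in the imaginary mode, C9-H2 makes up 25%. For the carbon-carbon bond, of the stretching of the three forming and breaking bonds in the imaginary mode, C7-C9 makes up 6%.

How high does this saddle point stand? Unless something else is named, an energy here is an electronic energy at ωB97M-V/def2-TZVP on geometries from B3LYP-D3(BJ)/def2-SVP in the gas phase, and a barrier is counted from the minimum at the reactant end of the path. Keeping the structures of the saddle point and of the minima on both sides as B3LYP-D3(BJ)/def2-SVP gave them, the barrier in electronic energy above the minimum at the reactant end of the path in the gas phase is 87.6 kcal/mol at B3LYP-D3(BJ)/def2-SVP, 88.5 kcal/mol at M06-2X/def2-TZVP and 89.7 kcal/mol at ωB97M-V/def2-TZVP. The blind forecast of 78.0 kcal/mol for the barrier in electronic energy above the minimum at the reactant end of the path at ωB97M-V/def2-TZVP//B3LYP-D3(BJ)/def2-SVP in the gas phase came out 11.7 kcal/mol too low. What does the step cost from end to end? The calculation assigns it a 38.8 kcal/mol reaction energy in electronic energy between the minima at the two ends of the path at ωB97M-V/def2-TZVP//B3LYP-D3(BJ)/def2-SVP in the gas phase.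

Now the geometry of the saddle point, beginning with the bond that gives up the hydrogen. The path opens with a C2-H2 distance of 1.10 Å at the reactant end of the path and reaches a C2-H2 distance of 1.57 Å at the transition state. The forecast of 1.40 Å for C2-H2 came out 0.17 Å too short. On the receiving side, C9-H2 at the transition state, 1.26 Å, is shorter than C2-H2, 1.57 Å. The hydrogen thus sits nearer to C9 than in the forecast, which put it roughly midway between the two carbons. The path ends with a C9-H2 distance of 1.12 Å at the product end of the path. Then the carbon-carbon bond that breaks: the path opens with a C7-C9 distance of 1.52 Å at the reactant end of the path and reaches a C7-C9 distance of 1.88 Å at the transition state. The forecast of 2.15 Å for C7-C9 came out 0.27 Å too long.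

Lengths alone leave open how far each bond has changed, and that needs bond orders. The charges are IAO charges and the bond orders are of Wiberg's kind, in the IAO basis, at B3LYP-D3(BJ)/def2-SVP. The saddle point has a bond order of 0.59 for C9-H2 at the transition state, a bond order of 0.25 for C2-H2 and a bond order of 0.54 for C7-C9. The remaining bond on the list shows a bond order of 1.27 for C7-C2.

What of the atoms that trade the hydrogen? The calculation goes from a charge of -0.12 e on C2 at the reactant end of the path to a charge of 0.09 e on C2 at the transition state. The receiving carbon goes from a charge of 0.28 e on C9 at the reactant end of the path to a charge of 0.16 e on C9 at the transition state. The hydrogen itself goes from a charge of 0.13 e on H2 at the reactant end of the path to a charge of 0.07 e on H2 at the transition state.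

Does the path pass through a stopping point? Along the path the bonds change in one stage, with a synchronicity of 0.87 at the transition state. That leaves the question of where on the path the saddle point sits. C9-H2 has made 64% of its change in bond order at the transition state. C2-H2 has made 74% of its change in bond order. C7-C9 has made 45% of its change in bond order. C2-H2 is further along than C7-C9 at the transition state. The three forming and breaking bonds have made 61% of their change in bond order on average at the transition state. The blind forecast that the transition state would be central does not hold: the transition state is late.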